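Notes to self on this pair, drawing first. The 4-fluorophenyl member starts from `Fc1ccc([C:9]2=[C:5](F)[C:4](=[O:7])[C:8](=[O:2])[O:1]2)cc1`, a ring of five atoms. Going round it: O1, then C8 with carbonyl oxygen O2, then C4 with carbonyl oxygen O7, then C5 with a fluorine, then C9 with the 4-fluorophenyl group. C9 and C5 share the ring double bond. The cyanomethyl member, `N#CC[C:9]1=[C:5](F)[C:4](=[O:7])[C:8](=[O:2])[O:1]1`, has the cyanomethyl group on C9 and the same atoms everywhere else in the ring.

The step as drawn for the 4-fluorophenyl member is `Fc1ccc([C:9]2=[C:5](F)[C:4](=[O:7])[C:8](=[O:2])[O:1]2)cc1>>[O+:2]#[C-:8].Fc1ccc([C:9](=[O:1])[C:5](F)=[C:4]=[O:7])cc1`. Two bonds break, O1-C8 and C8-C4, and both end on C8, which leaves with O2 as carbon monoxide. O1-C9 rises to a double bond, C5-C9 drops to a single bond, C4-C5 rises to a double bond and C8-O2 rises to a triple bond. The varied group stands on C9, an atom on neither breaking bond and next to O1.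

From these structures the forecaster expected the electron demand of the reorganization to sit at the C9 end of the ring. It reasoned that the 4-fluorophenyl group would stay conjugated with the forming carbonyl and would spread out charge at C9. It thought the cyanomethyl group would pull density from C9 and would offer no conjugation to the forming ketone. The forecaster concluded that the 4-fluorophenyl member would have the lower barrier by a gap of a definite size.

For the energies, the level is ωB97M-V/def2-TZVP//B3LYP-D3(BJ)/def2-SVP in the gas phase, the energies are given in electronic energy and a barrier is counted from the reactant at its lowest located minimum, unless something else is named. The blind forecast that the 4-fluorophenyl member would have the lower barrier does not hold: the barrier in electronic energy above the reactant at its lowest located minimum at ωB97M-V/def2-TZVP//B3LYP-D3(BJ)/def2-SVP in the gas phase for the 4-fluorophenyl member, 33.2 kcal/mol, is higher than that for the cyanomethyl member, 28.2 kcal/mol. As for the size of the gap, the blind forecast of 2.5 kcal/mol for the gap by which the 4-fluorophenyl member would lie below the other, both barriers taken in electronic energy above the reactant at its lowest located minimum at ωB97M-V/def2-TZVP//B3LYP-D3(BJ)/def2-SVP in the gas phase, came out 7.5 kcal/mol too large. In the calculation, the barrier in electronic energy above the reactant at its lowest located minimum at ωB97M-V/def2-TZVP//B3LYP-D3(BJ)/def2-SVP in the gas phase of the cyanomethyl member lies 5.0 kcal/mol below that of the 4-fluorophenyl member. Beside it, the barrier in electronic energy above the reactant at its lowest located minimum at B3LYP-D3(BJ)/def2-SVP in the gas phase for the cyanomethyl member, 28.3 kcal/mol, is lower than that for the 4-fluorophenyl member, 35.9 kcal/mol.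

Now the transition states, where by bond order is meant the Wiberg bond order in the IAO basis, by charge the IAO charge, at B3LYP-D3(BJ)/def2-SVP. The transition state is late in both members. The varied group stands next to O1, and the bond to ask about at that end is O1-C8. The two members are about the same in the share of its change in bond order that O1-C8 has made and the charge on C4, all at the transition state. Then the other breaking bond, where the share of its change in bond order that C8-C4 has made at the transition state of the cyanomethyl member, 61%, is smaller than that at the transition state of the 4-fluorophenyl member, 73%. Within the cyanomethyl member, O1-C8 is further along than C8-C4 at the transition state of the cyanomethyl member.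

At the end of the step, the reaction energy in electronic energy between the separate, relaxed molecules of the two sides at ωB97M-V/def2-TZVP//B3LYP-D3(BJ)/def2-SVP in the gas phase for the cyanomethyl member, 18.4 kcal/mol, is lower than that for the 4-fluorophenyl member, 23.2 kcal/mol.

Back to the two atoms of the breaking O1-C8 bond at the transition state. The charge on O1 at the transition state of the 4-fluorophenyl member, -0.43 e, is more negative than that at the transition state of the cyanomethyl member, -0.40 e. At its other end, the charge on C8 at the transition state of the cyanomethyl member, 0.28 e, is more positive than that at the transition state of the 4-fluorophenyl member, 0.23 e.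

Does the charge on C8 at the transition state go along with the barrier here?

In this pair the lower barrier in electronic energy above the reactant at its lowest located minimum at ωB97M-V/def2-TZVP//B3LYP-D3(BJ)/def2-SVP in the gas phase goes with the more positive charge on C8 at the transition state.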